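Let us start with what is drawn on the board. The hydrogen member is `N/[CH:2]=[CH:9]\C[CH:3]=[O:8]`, and the hydroxy member is `N/[C:2](O)=[CH:9]\C[CH:3]=[O:8]`. In both, an amino group sits on C2, C2 is doubly bonded to C9, a methylene group links C9 to C3, and C3 is the aldehyde carbon with O8 on it. The products are `N[C@@H:2]1[O:8][C@@H:3]2C[C@H:9]12` and `N[C:2]1(O)[O:8][CH:3]2C[CH:9]21`. The C3-C9 bond forms and closes a three-membered carbon ring. The C2-O8 bond forms and closes a four-membered ring that contains the oxygen. C2-C9 drops to a single bond, and C3-O8 drops to a single bond as well. The one change we make is on C2 itself, an atom that takes up a new bond: a hydrogen there is replaced by a hydroxy group.

What would one say from the structures alone? The forecaster reasoned that C9 would attack C3 while positive charge would build at C2. It reasoned that a second lone-pair group on C2 should share that charge with nitrogen and should make C9 a stronger nucleophile. The forecaster thought that the extra group at C2 would cost something in return, but that this cost should weigh less. The forecaster expected the hydroxy member to have the lower barrier, by a gap it also put a figure on.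

Before any energy goes on the board, our convention: the level is ωB97M-V/def2-TZVP//B3LYP-D3(BJ)/def2-SVP in the gas phase and the energies are given in electronic energy, unless something else is named; a barrier is counted from the minimum at the reactant end of the path. As to which member, the blind forecast that the hydroxy member would have the lower barrier holds: the barrier in electronic energy above the minimum at the reactant end of the path at ωB97M-V/def2-TZVP//B3LYP-D3(BJ)/def2-SVP in the gas phase for the hydrogen member, 60.9 kcal/mol, is higher than that for the hydroxy member, 52.1 kcal/mol. On the size of the gap, the blind forecast of 4.0 kcal/mol for the gap by which the hydroxy member would lie below the other, both barriers taken in electronic energy above the minimum at the reactant end of the path at ωB97M-V/def2-TZVP//B3LYP-D3(BJ)/def2-SVP in the gas phase, came out 4.8 kcal/mol too small. From one member to the other, then, the barrier in electronic energy above the minimum at the reactant end of the path at ωB97M-V/def2-TZVP//B3LYP-D3(BJ)/def2-SVP in the gas phase of the hydroxy member lies 8.8 kcal/mol below that of the hydrogen member.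

Now we look at the two saddle points, where the reacting atoms form a ring of four atoms. One note on terms: the bond orders are of Wiberg's kind, in the IAO basis, at B3LYP-D3(BJ)/def2-SVP. The changed group stands on C2. The bond we ask about at once is C2-O8, and the optimised structures say that C2-O8 at the transition state of the hydrogen member, 2.26 Å, is longer than that bond at the transition state of the hydroxy member, 2.19 Å. For the carbon-carbon bond across the ring, C3-C9 at the transition state of the hydroxy member, 1.63 Å, is shorter than that bond at the transition state of the hydrogen member, 1.67 Å. Within each member we can ask which bond has come further: at the transition state of the hydrogen member, C3-C9 is further along than C2-O8, and C3-C9 is further along than C2-O8 at the transition state of the hydroxy member. Averaging over the two new bonds, the mean share of their change in bond order that the two forming bonds have made at the transition state of the hydrogen member, 46%, and that at the transition state of the hydroxy member, 48%, are about the same. On how evenly the bonds change, the calculation finds a synchronicity of 0.51 at the transition state of the hydrogen member and a synchronicity of 0.46 at the transition state of the hydroxy member. As for the place on the path, the transition state is central in both members. Where the step ends, the reaction energy in electronic energy between the minima at the two ends of the path at ωB97M-V/def2-TZVP//B3LYP-D3(BJ)/def2-SVP in the gas phase for the hydrogen member, 28.7 kcal/mol, is higher than that for the hydroxy member, 23.7 kcal/mol.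

And the C2-O8 distance at the transition state, how does it go with the barrier in this pair? In this pair the lower barrier in electronic energy above the minimum at the reactant end of the path at ωB97M-V/def2-TZVP//B3LYP-D3(BJ)/def2-SVP in the gas phase goes with the shorter C2-O8 distance at the transition state.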